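`C1CC1[N+:6](=[CH2:8])[O-:9].N#CC[C:2]#[CH:7]`

The bonds change in a ring of five reacting atoms, C2, C7, O9, N6 and C8, in this reaction: `C1CC1[N+:6](=[CH2:8])[O-:9].N#CC[C:2]#[CH:7]>>N#CC[C:2]1=[CH:7][O:9][N:6](C2CC2)[CH2:8]1`. One molecule is a nitrone: N6 carries a formal positive charge and a cyclopropyl group, a double bond joins it to the methylene carbon C8, and a single bond joins it to O9, which carries a formal negative charge. The other molecule is a terminal alkyne: C7 bears a hydrogen, and C2 bears a methylene group that links it to a cyano group. Two bonds form in this step: C8-C2 joins the methylene end of the nitrone to the substituted alkyne carbon, and O9-C7 joins the oxygen to the alkyne carbon that bears the hydrogen. C8-N6 drops to a single bond, and C2-C7 drops to a double bond. The product has a new uncharged ring: N6 now bears three single bonds, O9 two single bonds, and C8 two hydrogens between N6 and C2. For this reaction's class there is a card (a summary in numbers, counted over reactions of one class), made from 39 reactions that we computed ourselves; as drawn, each is a 1,3-dipolar cycloaddition of a nitrone to an alkyne; they all pair a nitrone with a terminal alkyne; of each the card counts the path that bonds the substituted carbon of the alkyne to the carbon end of the dipole. Electronic energies throughout, at ωB97M-V/def2-TZVP//B3LYP-D3(BJ)/def2-SVP in the gas phase; barriers are measured from the separated molecules. The card's barriers have a median of 11.8 kcal/mol; eight of ten lie between 9.1 kcal/mol and 13.7 kcal/mol. Tried on its own members, each left out in turn, the median of the others misses the calculated barrier by 1.8 kcal/mol on the mean; 62% of these estimates lie within two kcal/mol. For this reaction, left out of the count, the card says 11.6 kcal/mol. 12.3 kcal/mol is the barrier from this reaction's own calculation. Held against the range that eight in ten of the card's barriers fill, this barrier lies inside it. The estimate missed by 0.7 kcal/mol, too low; that is smaller than the card's mean error of 1.8 kcal/mol. At the saddle point, C8-C2: between 2.16 Å and 2.26 Å in eight of ten of the card's reactions, 2.23 Å by the card's estimate, 2.16 Å in the calculation; O9-C7: between 1.98 Å and 2.12 Å in eight of ten of the card's reactions, 2.07 Å by the card's estimate, 2.09 Å in the calculation.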